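`O=[c:4]1[o:5][n:8][c:1](-[c:9]2ccc(-c3ccccc3)s2)[o:7]1`

Start with what sits on the reacting atoms. C1 carries a thiophene ring through C9, and C9 is a ring carbon next to sulfur. The other carbon next to that sulfur carries a phenyl group, so the thiophene is substituted at both of the carbons flanking sulfur, while its remaining two ring carbons each carry hydrogen. C4 carries an exocyclic carbonyl oxygen and is otherwise bonded to the two ring oxygens O5 and O7. N8 has no substituent at all: its two neighbours are O5 and C1. O7 bridges C1 and C4, and O5 bridges C4 and N8.

Written out, the step is `O=[c:4]1[o:5][n:8][c:1](-[c:9]2ccc(-c3ccccc3)s2)[o:7]1>>O=[C:4]=[O:5].c1ccc(-c2cc[c:9]([N:8]=[C:1]=[O:7])s2)cc1`.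

The step drawn here, read from left to right, is a loss of carbon dioxide from a dioxazolone to an isocyanate (the Lossen type).

The reactant `O=[c:4]1[o:5][n:8][c:1](-[c:9]2ccc(-c3ccccc3)s2)[o:7]1` is a five-membered ring of C4, O5, N8, C1 and O7, with the substituted thiophene hanging off C1. The products are carbon dioxide, `O=C=O`, and the thienyl isocyanate `O=C=Nc1ccc(-c2ccccc2)s1`.

Now the bookkeeping, atom by atom. Three drawn bonds break and one forms. C9-C1 breaks, which takes the thiophene off the ring carbon. C9-N8 forms, so the same thiophene carbon ends up bonded to nitrogen. N8-O5 breaks and C4-O7 breaks, and these two cuts open the ring on both sides of the carbonyl carbon. That divides the five ring atoms between the two products: C4 and O5 go off with the exocyclic oxygen as carbon dioxide, and N8, C1 and O7 stay as the isocyanate unit on the thiophene.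

Two further bonds change their order as drawn. C1-O7 rises to a double bond, which gives the terminal carbon-oxygen end of the isocyanate. O5-C4 rises to a double bond, which gives the second carbon-oxygen double bond of carbon dioxide.

Everything beyond C9 comes through untouched as drawn: the sulfur, the other thiophene carbons and the phenyl group keep their connections. At C9 itself, the substituent changes from a ring carbon to a nitrogen, and N8 now stands between C9 and C1. All of these changes belong to the same step.

Energies are electronic, at B3LYP-D3(BJ)/def2-SVP in the gas phase, counted from the minimum at the reactant end of the path; how far a bond has come means the share made of its change in Wiberg bond order between the path's two ends.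

The step has a barrier of 39.6 kcal/mol and a reaction energy of -43.6 kcal/mol.

At the saddle point C9-N8 measures 2.10 Å (bond order 0.21), C9-C1 measures 1.50 Å (bond order 0.91), N8-O5 measures 1.96 Å (bond order 0.34) and C4-O7 measures 2.01 Å (bond order 0.26).

The 65 steps of its class, computed alike, have a median of 45% for how far the four forming and breaking bonds have come at the saddle point, and eight of ten lie between 44% and 46%; here it is 44% on the mean: this step lies at the lower edge of that span, within a point of its end.

Halved at the median of their reaction energies, -46.0 kcal/mol, these steps show a median of 45% at the saddle points of the more downhill half and of 46% in the other half: within a point of each other: in this class the two halves do not part; this step is of the less downhill half.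

Three classes computed alike, in the order of their median reaction energies, each with that median and with the median of how far the bonds have come at its saddle points: this step's class, 65 steps: -46.0 kcal/mol, 45%; a 1,3-dipolar cycloaddition of a nitrone to an alkene, 415 steps: -20.9 kcal/mol, 39%; an electrocyclic ring opening of a cyclobutenone to a vinylketene, 632 steps: -1.5 kcal/mol, 59%.

Eight of ten or more of the steps of this step's class keep within one point of its median; allow for as much on a next step of the class.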